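`CC[C:6](/[CH:2]=[N:8]/c1ccc(C(C)=O)cc1)=[N+:1]=[N-:7]`

What is the barrier of this step, and how does its number change with the kind of energy quoted? An ethyl group sits on C6, which also carries the diazo unit of N1 and the terminal N7. C6 is bonded to C2, the imine carbon with one hydrogen, and the imine nitrogen N8 bears a phenyl ring with an acetyl group para to it. The step as drawn is `CC[C:6](/[CH:2]=[N:8]/c1ccc(C(C)=O)cc1)=[N+:1]=[N-:7]>>CC[c:6]1[cH:2][n:8](-c2ccc(C(C)=O)cc2)[n:7][n:1]1`. The step drawn here, read from left to right, is a ring closure of an alpha-diazoimine to a 1,2,3-triazole. The new bond in the drawing is N8-N7, between the imine nitrogen and the terminal diazo nitrogen. The product ring has five atoms.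

From these structures one would expect N8 to swing its lone pair onto N7. The forecaster reasoned that the conjugated, planar chain should close easily. The forecaster thought that the acetyl-bearing ring should pull electron density from N8 and that this would make it a poorer nucleophile. It expected the barrier to stay low even so. The forecaster also expected a strongly downhill step. It reasoned that a high-energy diazo group would give way to a stable aromatic ring with one extra sigma bond.

The setting, unless another is named: electronic energy, ωB97M-V/def2-TZVP//B3LYP-D3(BJ)/def2-SVP, the gas phase, with a barrier measured from the minimum at the reactant end of the path. For the bare saddle point the calculation finds a barrier of 9.2 kcal/mol in electronic energy above the minimum at the reactant end of the path at ωB97M-V/def2-TZVP//B3LYP-D3(BJ)/def2-SVP in the gas phase. The blind forecast of 9.0 kcal/mol for the barrier in electronic energy above the minimum at the reactant end of the path at ωB97M-V/def2-TZVP//B3LYP-D3(BJ)/def2-SVP in the gas phase came out 0.2 kcal/mol too low, which counts as a hit.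

The first correction is zero-point energy, and with it the step has a barrier of 8.9 kcal/mol in electronic energy with zero-point energy above the minimum at the reactant end of the path at ωB97M-V/def2-TZVP//B3LYP-D3(BJ)/def2-SVP in the gas phase. Thermal terms lead on to enthalpy, where the saddle point stands at a barrier of 8.3 kcal/mol in enthalpy above the minimum at the reactant end of the path at ωB97M-V/def2-TZVP//B3LYP-D3(BJ)/def2-SVP in the gas phase. Free energy with every mode treated as harmonic brings a barrier of 9.6 kcal/mol in free energy (harmonic, 1 atm) above the minimum at the reactant end of the path at ωB97M-V/def2-TZVP//B3LYP-D3(BJ)/def2-SVP in the gas phase. Handling the low modes after Grimme yields a barrier of 9.5 kcal/mol in free energy (low modes after Grimme, 1 atm) above the minimum at the reactant end of the path at ωB97M-V/def2-TZVP//B3LYP-D3(BJ)/def2-SVP in the gas phase. The standard state is the reference pressure or concentration at which each species is taken to stand when its free energy is quoted. On the molar standard state, the harmonic treatment comes to a barrier of 9.6 kcal/mol in free energy (harmonic, 1 M) above the minimum at the reactant end of the path at ωB97M-V/def2-TZVP//B3LYP-D3(BJ)/def2-SVP in the gas phase. The Grimme treatment on that standard state arrives at a barrier of 9.5 kcal/mol in free energy (low modes after Grimme, 1 M) above the minimum at the reactant end of the path at ωB97M-V/def2-TZVP//B3LYP-D3(BJ)/def2-SVP in the gas phase.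

What remains is where the step leads. The step has a reaction energy that comes to -19.7 kcal/mol in electronic energy between the minima at the two ends of the path at B3LYP-D3(BJ)/def2-SVP in the gas phase. The step also has a reaction energy that comes to -24.7 kcal/mol in electronic energy between the minima at the two ends of the path at ωB97M-V/def2-TZVP//B3LYP-D3(BJ)/def2-SVP in the gas phase. As to the balance between the two ends, the blind forecast of -28.0 kcal/mol for the reaction energy in electronic energy between the minima at the two ends of the path at ωB97M-V/def2-TZVP//B3LYP-D3(BJ)/def2-SVP in the gas phase came out 3.3 kcal/mol too low.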